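Here is the shape question I mentioned, on this compound: `N#Cc1cc(S(=O)(=O)Nc2ncns2)ccc1[O:10][c:2]1ccc[cH:6][c:4]1-[c:8]1[c:3]([F:1])ccc[cH:5]1`. Start at the far end, at the thiadiazole ring, whose sulfur sits beside the carbon that holds the sulfonamide nitrogen. The sulfonyl group leads from that nitrogen onto a benzene ring. That ring carries a nitrile, and across the ring from the sulfonyl group sits the ether oxygen O10, beside the carbon with the nitrile. From O10 we pass onto the next benzene ring, and its atom C4 holds the last benzene ring through C8.

The origin of both energies and geometries is the neural network potential OrbMol v2.

Everything of interest happens at the link C4-C8, where one ring turns against its neighbour.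

No bond forms or breaks: this is the passage of two linked aromatic rings through one plane.

Next to the axis, C2 bears an ether oxygen, C6 bears a hydrogen, C3 bears a fluorine and C5 bears a hydrogen. Going through the plane brings C2 past C5 and C6 past C3.

A second flat form, C2 beside C3, was left out.

The drawing leaves several things open. How far apart in angle do the rings sit at each stage? Which contacts get tight on the way through? Does the link stretch, and does the ring tilt away at C4? What does the passage cost, and does the finish lie level with the outset?

Take the shape first. At the top the twist of one ring against the other comes to 1°; it is about 65° at the outset and about 50° at the finish. At the top the torsion angle C2-C4-C8-C3 comes to -179°. At the top, where C2 meets C5, O10···H5 is down to 2.02 Å, and where C6 passes C3, H6···F1 closes to 1.95 Å at the top. C4-C8 measures 1.50 Å at the top, against 1.49 Å at the outset and 1.48 Å at the finish. The angle C6-C4-C8 is 121° at all three points.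

Now the energies.

Counting starts at the starting form, in gas-phase electronic energy, where nothing else is named.

The passage from the outset to the top costs an 8.4 kcal/mol barrier in electronic energy.

The path was traced from one initial conformer.

From the finish, the top lies at a return barrier of 7.4 kcal/mol in electronic energy. Thermal corrections put the forward climb at 9.4 kcal/mol as the free energy of activation at 298 K (Grimme's treatment of low modes). The second minimum sits 1.0 kcal/mol above the first in electronic energy, and the free energy of the step at 298 K comes to 1.1 kcal/mol.

The potential approximates ωB97M-V with def2-TZVPD.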